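`[N-:3]=[N+:1]=[O:6].CC(C)O[CH:2]=[C:5](C)C>>CC(C)O[C@H:2]1[O:6][N:1]=[N:3][C:5]1(C)C`

`[N-:3]=[N+:1]=[O:6].COC(OC)[CH:2]=[C:5](C)C>>COC(OC)[C@H:2]1[O:6][N:1]=[N:3][C:5]1(C)C`

Each of the two reactions drawn here, read from left to right, is a 1,3-dipolar cycloaddition of nitrous oxide to an alkene.

Both reactions share the same three-atom partner, nitrous oxide, an open chain of N3, N1 and O6 with N1 in the middle, drawn with a positive formal charge on N1 and a negative one on N3. Both also share the same alkene core: a double bond C2-C5 in which C5 bears two methyl groups and C2 bears one hydrogen. The bond changes are the same in the two reactions. O6-C2 forms at one end of the chain and N3-C5 forms at the other; C2-C5 drops to a single bond, O6-N1 drops to a single bond, and no bond is drawn as breaking. The one group that is changed sits on C2, an atom that gains a bond. In the isopropoxy member it is an isopropoxy group, joined to C2 through its oxygen. In the dimethoxymethyl member it is a dimethoxymethyl group, joined to C2 through its central carbon, which carries two methoxy groups and a hydrogen. The products are five-membered rings of C2, O6, N1, N3 and C5, drawn with a double bond between N1 and N3. In each ring, C5 keeps its two methyl groups and C2 keeps its hydrogen and the group that differs.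

The kind of energy and the level stay the same throughout: electronic energy, at B3LYP-D3(BJ)/def2-SVP; both media are asked on one set of geometries, optimised in the gas phase; both members' barriers are counted from the separated molecules; two barriers that lie 1.0 kcal/mol or less apart count as too close to call. In the gas phase the calculation gives 19.5 kcal/mol for the isopropoxy member and 23.2 kcal/mol for the dimethoxymethyl member; the gap is 3.7 kcal/mol, and the lower barrier is the isopropoxy member's. In a conductor-like polarizable continuum model of acetonitrile the barrier is 19.0 kcal/mol for the isopropoxy member and 23.3 kcal/mol for the dimethoxymethyl member; the gap is 4.3 kcal/mol, and the lower barrier is the isopropoxy member's. The isopropoxy member's barrier moves by -0.5 kcal/mol from the gas phase to the conductor-like model of acetonitrile, the dimethoxymethyl member's by +0.1 kcal/mol; the dimethoxymethyl member's barrier less the isopropoxy member's makes a gap of +3.7 kcal/mol before the change and of +4.3 kcal/mol after, a move of 0.6 kcal/mol. For the 107 pairs counted in this class, which 124 reactions make up, a single barrier moves by a median of 0.4 kcal/mol, the gap of a pair by a median of 0.5 kcal/mol, signs left aside; eight of ten gaps keep within 1.0 kcal/mol; of the 56 pairs whose gap is called in the gas phase, the order is kept in the conductor-like model of acetonitrile by 54, turned round by none and too close to call for 2; the count holds this pair too. Where a further pair of the class comes in, the estimate of the gap in the conductor-like model of acetonitrile is the gap in the gas phase, to within 1.0 kcal/mol in eight cases of ten; against a gap's 0.5 kcal/mol, a barrier's own median move is 0.4 kcal/mol: no more; the 1.0 kcal/mol comes from the spread of the gaps' moves and holds nothing of the error of the continuum model. For this pair the gap's move is 0.6 kcal/mol: within the 1.0 kcal/mol of eight in ten; and the order stands: the lower barrier is the isopropoxy member's in the gas phase and in the conductor-like model of acetonitrile.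

How often such an estimate holds was counted on some computed cases of the class; for further cases it may hold less often.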